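`CCOC(=O)/[CH:5]=[CH:9]/C.FC(F)(F)[C:10](=[O:3])[O:2][OH:4]>>CCOC(=O)[C@@H:5]1[C@@H:9](C)[O:4]1.FC(F)(F)[C:10]([OH:3])=[O:2]`

`CC(C)/[CH:5]=[CH:9]/C.FC(F)(F)[C:10](=[O:3])[O:2][OH:4]>>CC(C)[C@H:5]1[C@H:9](C)[O:4]1.FC(F)(F)[C:10]([OH:3])=[O:2]`

The two reactions shown share their class: either one, taken from left to right as drawn, is an epoxidation of an alkene by a peracid (the Prilezhaev reaction).

The single change between the two structures stands on C5: the ethoxycarbonyl member carries an ethoxycarbonyl group there, the isopropyl member an isopropyl group. The left-hand side of each reaction has two separate molecules, an alkene and trifluoroperoxyacetic acid, the same peracid in both members. C5 and C9 are the two alkene carbons, joined by a double bond. In the peracid, C10 has a double bond to O3 and a single bond to O2; O2 is bonded to O4, and O4 to H4. The right-hand side also has two separate molecules, an epoxide and trifluoroacetic acid. The epoxide is a ring of three atoms, two carbons and one oxygen. In both members three bonds form: C9-O4 and C5-O4, which close that ring, and H4-O3. Two bonds are gone: O4-H4 and O4-O2. C9-C5 drops to a single bond, O2-C10 rises to a double bond, and C10-O3 drops to a single bond. The changed group sits directly on C5, an atom whose bonds change: on the left-hand side on a carbon of the double bond, on the right-hand side on a carbon of the epoxide ring. In the ethoxycarbonyl member the atom bonded to C5 is the carbonyl carbon of the group; in the isopropyl member it is the central carbon, which bears two methyl groups.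

Two reaction energies within 1.0 kcal/mol of each other are too close to call; otherwise the more negative one is named as the lower; both reaction energies are defined alike: the difference between the separate, relaxed molecules of the two sides, with the left-hand side subtracted; at neither level is a structure relaxed again: reactants and products stand as optimised at B3LYP-D3(BJ)/def2-SVP; what is compared throughout is the electronic reaction energy in the gas phase.

The ethoxycarbonyl member has a reaction energy of -48.2 kcal/mol at B3LYP/def2-SVP, the isopropyl member one of -54.5 kcal/mol: a difference of 6.3 kcal/mol, and the isopropyl member lies lower.

The reaction energies at B3LYP-D3(BJ)/def2-SVP are -48.2 kcal/mol (the ethoxycarbonyl member) and -54.6 kcal/mol (the isopropyl member): the isopropyl member is lower in reaction energy by 6.4 kcal/mol.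

Run the isopropyl member's reaction forwards and the ethoxycarbonyl member's backwards, on paper: the energy of that exchange is the isopropyl member's reaction energy less the ethoxycarbonyl member's.

As the level changes, the ethoxycarbonyl member's reaction energy shifts by 0.0 kcal/mol, the isopropyl member's by -0.1 kcal/mol; the difference was -6.3 kcal/mol and becomes -6.4 kcal/mol: a change of 0.1 kcal/mol.

From 412 reactions of this class 570 pairs were formed and counted: 0.1 kcal/mol is the median size of a difference's change, 0.1 kcal/mol that of a reaction energy's shift; in eight pairs out of ten the change is 0.2 kcal/mol or less; a lower member can be named at B3LYP/def2-SVP in 315 pairs: at B3LYP-D3(BJ)/def2-SVP the same member is lower in 309, the other in none, and the call is too close in 6; this pair is part of that count.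

On a further pair from this class, the difference at B3LYP/def2-SVP is kept as the estimate at B3LYP-D3(BJ)/def2-SVP, with 0.2 kcal/mol either way covering eight cases out of ten; of the 315 ranked pairs the ranking survives in 309; for a single reaction energy the median shift, 0.1 kcal/mol, is not above the 0.1 kcal/mol by which a difference changes; what is measured is the change of level, not the error of either level.

This pair: a change of 0.1 kcal/mol in the difference, within the 0.2 kcal/mol that covers eight pairs in ten; the ranking is the same both times: the isopropyl member lies lower at B3LYP/def2-SVP and at B3LYP-D3(BJ)/def2-SVP.

How often such an estimate holds was counted on some computed cases of the class; for further cases it may hold less often.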